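`COc1cccc([CH2:4][C:6](=[O:2])[N-:5][Br:1])c1`

Start with what the drawing settles and leave the rest open. Bromine Br1 sits on nitrogen N5, and N5 carries the formal negative charge. N5 is bonded to the carbonyl carbon C6, whose oxygen is O2. C6 also holds the methylene carbon C4, and C4 is attached to a benzene ring with a methoxy group in the meta position. The step as drawn is `COc1cccc([CH2:4][C:6](=[O:2])[N-:5][Br:1])c1>>COc1cccc([CH2:4][N:5]=[C:6]=[O:2])c1.[Br-:1]`.

The step drawn here, read from left to right, is a Hofmann rearrangement of an N-haloamide anion to an isocyanate and a halide ion.

What must change? C4-N5 forms, C4-C6 breaks and N5-Br1 breaks, all in the same step, and C6-N5 rises to a double bond.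

What could anyone expect before a single energy is known? The forecaster pictured the nitrogen lone pair pushing out the bromine as the benzylic carbon slides across. The forecaster reasoned that a benzylic carbon would migrate reasonably well. It reasoned that the adjacent ring would stabilise the partial positive character on that carbon. The forecaster expected the methoxy group to act largely as a spectator. The forecaster argued that the polar continuum would stabilise the developing bromide charge and keep the barrier from being high. For the energy of the whole step, the forecaster reasoned that a strong carbon-nitrogen bond would replace the weak nitrogen-bromine bond. The forecaster expected the products to lie below the reactant.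

Those are only arguments, and a sceptic wants to know what a quoted barrier is a barrier of. The convention comes first: what follows is electronic energy at ωB97M-V/def2-TZVP on geometries from B3LYP-D3(BJ)/ma-def2-SVP (with p functions on hydrogen) in a conductor-like polarizable continuum model of water wherever nothing else is named, with each barrier counted from the reactant at its lowest located minimum; the geometries were optimised in that medium too. For this step the calculation gives a barrier in electronic energy above the reactant at its lowest located minimum at ωB97M-V/def2-TZVP//B3LYP-D3(BJ)/ma-def2-SVP (with p functions on hydrogen) in a conductor-like polarizable continuum model of water that comes to 19.3 kcal/mol. The blind forecast of 21.0 kcal/mol for the barrier in electronic energy above the reactant at its lowest located minimum at ωB97M-V/def2-TZVP//B3LYP-D3(BJ)/ma-def2-SVP (with p functions on hydrogen) in a conductor-like polarizable continuum model of water lies 1.7 kcal/mol over the calculated value and counts as a hit.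

Is that bare electronic figure the one to quote? Adding the vibrations at their lowest level brings a barrier in electronic energy with zero-point energy above the reactant at its lowest located minimum at ωB97M-V/def2-TZVP//B3LYP-D3(BJ)/ma-def2-SVP (with p functions on hydrogen) in a conductor-like polarizable continuum model of water that comes to 17.6 kcal/mol.

The enthalpy of activation is the heat content of the saddle point minus that of the reactant, taken with the thermal energy of both. Its figure is a barrier in enthalpy above the reactant at its lowest located minimum at ωB97M-V/def2-TZVP//B3LYP-D3(BJ)/ma-def2-SVP (with p functions on hydrogen) in a conductor-like polarizable continuum model of water that comes to 17.8 kcal/mol.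

What of free energy? The harmonic treatment yields a barrier in free energy (harmonic, 1 atm) above the reactant at its lowest located minimum at ωB97M-V/def2-TZVP//B3LYP-D3(BJ)/ma-def2-SVP (with p functions on hydrogen) in a conductor-like polarizable continuum model of water that comes to 17.3 kcal/mol. Does the handling of the low modes matter here? The answer stands as a barrier in free energy (low modes after Grimme, 1 atm) above the reactant at its lowest located minimum at ωB97M-V/def2-TZVP//B3LYP-D3(BJ)/ma-def2-SVP (with p functions on hydrogen) in a conductor-like polarizable continuum model of water that comes to 17.3 kcal/mol. And the standard state? The harmonic route now yields a barrier in free energy (harmonic, 1 M) above the reactant at its lowest located minimum at ωB97M-V/def2-TZVP//B3LYP-D3(BJ)/ma-def2-SVP (with p functions on hydrogen) in a conductor-like polarizable continuum model of water that comes to 17.3 kcal/mol, and the other route has a barrier in free energy (low modes after Grimme, 1 M) above the reactant at its lowest located minimum at ωB97M-V/def2-TZVP//B3LYP-D3(BJ)/ma-def2-SVP (with p functions on hydrogen) in a conductor-like polarizable continuum model of water that comes to 17.3 kcal/mol.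

How far does the answer hang on the functional? With the saddle point and the minima on both sides kept as optimised at B3LYP-D3(BJ)/ma-def2-SVP (with p functions on hydrogen), the barrier in electronic energy above the reactant at its lowest located minimum in a conductor-like polarizable continuum model of water comes to 14.7 kcal/mol at B3LYP-D3(BJ)/ma-def2-SVP (with p functions on hydrogen), 18.5 kcal/mol at M06-2X/def2-TZVP, 17.0 kcal/mol at PBE0-D3(BJ)/def2-TZVP, 18.7 kcal/mol at ωB97X-D/def2-TZVP and 19.3 kcal/mol at ωB97M-V/def2-TZVP.

And what does the continuum itself contribute? Going from the gas phase to a conductor-like polarizable continuum model of dichloromethane at B3LYP-D3(BJ)/ma-def2-SVP (with p functions on hydrogen), both on the geometries optimised in a conductor-like polarizable continuum model of water, in electronic energy, lowers the barrier, counted from the reactant at its lowest located minimum, by 2.6 kcal/mol. Next, going from the gas phase to a conductor-like polarizable continuum model of acetonitrile at B3LYP-D3(BJ)/ma-def2-SVP (with p functions on hydrogen), both on the geometries optimised in a conductor-like polarizable continuum model of water, in electronic energy, lowers the barrier, counted from the reactant at its lowest located minimum, by 3.2 kcal/mol. Finally, going from the gas phase to a conductor-like polarizable continuum model of water at B3LYP-D3(BJ)/ma-def2-SVP (with p functions on hydrogen), both on the geometries optimised in a conductor-like polarizable continuum model of water, in electronic energy, lowers the barrier, counted from the reactant at its lowest located minimum, by 3.3 kcal/mol.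

Where does the step lead? The path closes on a -38.6 kcal/mol reaction energy in electronic energy between the minima at the two ends of the path at ωB97M-V/def2-TZVP//B3LYP-D3(BJ)/ma-def2-SVP (with p functions on hydrogen) in a conductor-like polarizable continuum model of water. The geometry's own functional gives a -40.9 kcal/mol reaction energy in electronic energy between the minima at the two ends of the path at B3LYP-D3(BJ)/ma-def2-SVP (with p functions on hydrogen) in a conductor-like polarizable continuum model of water. The calculation also reports a -35.5 kcal/mol reaction energy in electronic energy between the separate, relaxed molecules of the two sides at ωB97M-V/def2-TZVP//B3LYP-D3(BJ)/ma-def2-SVP (with p functions on hydrogen) in a conductor-like polarizable continuum model of water. The blind forecast of -42.0 kcal/mol for the reaction energy in electronic energy between the separate, relaxed molecules of the two sides at ωB97M-V/def2-TZVP//B3LYP-D3(BJ)/ma-def2-SVP (with p functions on hydrogen) in a conductor-like polarizable continuum model of water lies 6.5 kcal/mol under the calculated value.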